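The forecaster's first thought on seeing `CNC(=O)c1sc(-c2ccc(Cl)cc2)nc1/[CH:2]=[N:9]\c1ccc(F)cc1.O=[C:4]([C@@H]1CCC[N:6]1[C:1]1=[CH:10]COCC1)[OH:8]>>CNC(=O)c1sc(-c2ccc(Cl)cc2)nc1[C@H:2]([NH:9]c1ccc(F)cc1)[C@@H:10]1COCC/[C:1]1=[N+:6]1/CCC[C@H]1[C:4](=O)[O-:8]` was that C10 would attack C2 while the acid would hand H8 across to N9 in one cyclic transition state. The reaction is an addition of a proline enamine to an imine. The numbers come from OrbMol v2, a neural network potential.

The forecaster thought the thiazole ring and its amide group would make C2 a readier target. It expected the ring oxygen to reduce the nucleophilic strength of C10 slightly. The forecaster reasoned that in the gas phase nothing around the molecules would support separated charge. It concluded that the proton would have to move early enough to neutralise the charge growing on N9. It pictured H8 shared between O8 and N9 with H8-O8 clearly stretched.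

The forecaster judged the charged product to be fairly unfavourable. It concluded that the transition state should be fairly late and that C2-C10 should be partly formed there.

The forecaster assumed that the acid would be bound to N9 in the reactants, and it thought that tightening the pair into the cyclic transition state would cost little extra. It reasoned that the ordering of two large partners should still add to the climb.

Now the drawing, read plainly. In the substrate C2 is joined to the thiazole ring and double-bonded to N9, and N9 carries the fluorophenyl ring. The pyranone proline enamine has a six-membered ring holding one oxygen. Its nitrogen N6 sits in the proline ring and is bonded to C1, and C1 is double-bonded to C10. H8 sits on O8 of the acid group, whose carbon is C4. In the product C2-C10 and N9-H8 are new bonds and H8-O8 is gone. C2-N9 drops to a single bond, C1-C10 drops to a single bond, and N6-C1 rises to a double bond. The product carries a positive charge on N6 and a negative charge on O8.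

H8 is the atom to look at now. The computed geometries have H8-O8 at 0.99 Å at the reactant end of the path and H8-O8 at 1.43 Å at the transition state. The forecast of 1.20 Å for H8-O8 turned out 0.23 Å too short. N9 is the atom that holds the former H8 in the product. The optimised structures show N9-H8 at 1.11 Å at the transition state and N9-H8 at 1.02 Å at the product end of the path.

On to the new carbon-carbon bond. Here the calculation gives C2-C10 at 2.28 Å at the transition state. The forecast of 2.05 Å for C2-C10 turned out 0.23 Å too short. The finished bond stands as C2-C10 at 1.56 Å at the product end of the path.

A second look at the same saddle point uses numbers of another kind. Bond orders are Wiberg's, from GFN2-xTB. Of the bonds that form or break, the transition state has C2-C10 with a bond order of 0.27 at the transition state, N9-H8 with a bond order of 0.67 and H8-O8 with a bond order of 0.21. On the enamine side come C1-C10 with a bond order of 1.42 and N6-C1 with a bond order of 1.33. On the imine and acid side stand C2-N9 with a bond order of 1.44 and O8-C4 with a bond order of 1.39.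

Last comes the energy of the step. The zero is the complex of the two partners, the scale gas-phase free energy (Grimme, 1 atm), where nothing else is named. Across the whole step the calculation has a reaction energy that comes to -1.2 kcal/mol between the minima at the two ends of the path. At this level and between these minima the step is slightly downhill, so the guess of a fairly unfavourable product did not hold. Only one starting conformer was followed. The climb itself comes out as a barrier of 16.7 kcal/mol. The blind forecast of 14.0 kcal/mol for the barrier turned out 2.7 kcal/mol too low. The energy of the saddle point was lowered by three tenths of a kcal/mol, a correction fitted to DFT for this class. The potential was trained on ωB97M-V/def2-TZVPD.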